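`CC(=O)[C@:1](C(C)C)([C:5](=[O:2])[O-:3])[N+:9](=O)[O-]`

C1 is the reacting carbon, and as drawn it carries four groups: an acetyl group, an isopropyl group, a nitro group attached through N9, and a carboxylate whose carbon is C5, bearing O2 and O3. The negative charge of the carboxylate sits on O3. The reaction as drawn is `CC(=O)[C@:1](C(C)C)([C:5](=[O:2])[O-:3])[N+:9](=O)[O-]>>CC(=O)[C:1](C(C)C)=[N+:9]([O-])[O-].[C:5](=[O:2])=[O:3]`.

As drawn, from left to right, this step is a loss of carbon dioxide from a nitroacetate anion.

Which bonds change? C5-C1 breaks. C1-N9 rises to a double bond, the nitro group's N=O bond drops to a single bond, and O3-C5 rises to a double bond. C5 leaves with O2 and O3 as carbon dioxide.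

What should such a step cost? The forecaster reasoned that the electron pair of C5-C1 would stay on C1. It reasoned that this heterolysis would be easy only if the fragment left behind could spread its negative charge. The forecaster judged C1 to be well set up for that, with the nitro group and the acetyl group sharing the charge. Two such groups on one carbon should make the loss of carbon dioxide easier than from an ordinary carboxylate.

And how should the two sides compare? The forecaster expected the electronic reaction energy to be downhill. It reasoned that a delocalized anion and a very stable small molecule should lie below the starting anion.

How high is the barrier in the calculation? The transition state is s-trans, with the oxygen of the carbonyl group on C1 on the side of its bond to C1 away from the forming double bond C1-N9. Unless something else is named, barriers are counted from the reactant at its lowest located minimum and given in electronic energy, in a conductor-like polarizable continuum model of water, at ωB97M-V/def2-TZVP//B3LYP-D3(BJ)/ma-def2-SVP (with p functions on hydrogen); the geometries were optimised in that medium too. The saddle point stands at a barrier of 10.1 kcal/mol above the reactant at its lowest located minimum, in electronic energy at ωB97M-V/def2-TZVP//B3LYP-D3(BJ)/ma-def2-SVP (with p functions on hydrogen) in a conductor-like polarizable continuum model of water. The blind forecast of 16.0 kcal/mol for the barrier in electronic energy above the reactant at its lowest located minimum at ωB97M-V/def2-TZVP//B3LYP-D3(BJ)/ma-def2-SVP (with p functions on hydrogen) in a conductor-like polarizable continuum model of water turned out 5.9 kcal/mol too high.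

Does the kind of energy move that figure? With vibrational motion at its lowest level included, the saddle point has a barrier of 9.0 kcal/mol above the reactant at its lowest located minimum, in electronic energy with zero-point energy at ωB97M-V/def2-TZVP//B3LYP-D3(BJ)/ma-def2-SVP (with p functions on hydrogen) in a conductor-like polarizable continuum model of water. Thermal terms give a barrier of 9.0 kcal/mol above the reactant at its lowest located minimum, in enthalpy at ωB97M-V/def2-TZVP//B3LYP-D3(BJ)/ma-def2-SVP (with p functions on hydrogen) in a conductor-like polarizable continuum model of water. The full harmonic thermal treatment brings a barrier of 8.7 kcal/mol above the reactant at its lowest located minimum, in free energy (harmonic, 1 atm) at ωB97M-V/def2-TZVP//B3LYP-D3(BJ)/ma-def2-SVP (with p functions on hydrogen) in a conductor-like polarizable continuum model of water.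

The treatment of low modes after Grimme gives each vibration an entropy between that of a harmonic oscillator and that of a free rotor, closer to the rotor the softer the vibration, while zero-point energy and enthalpy stay harmonic. This treatment yields a barrier of 8.9 kcal/mol above the reactant at its lowest located minimum, in free energy (low modes after Grimme, 1 atm) at ωB97M-V/def2-TZVP//B3LYP-D3(BJ)/ma-def2-SVP (with p functions on hydrogen) in a conductor-like polarizable continuum model of water.

What of the standard state? The harmonic treatment under the other standard state gives a barrier of 8.7 kcal/mol above the reactant at its lowest located minimum, in free energy (harmonic, 1 M) at ωB97M-V/def2-TZVP//B3LYP-D3(BJ)/ma-def2-SVP (with p functions on hydrogen) in a conductor-like polarizable continuum model of water. The low-mode treatment there gives a barrier of 8.9 kcal/mol above the reactant at its lowest located minimum, in free energy (low modes after Grimme, 1 M) at ωB97M-V/def2-TZVP//B3LYP-D3(BJ)/ma-def2-SVP (with p functions on hydrogen) in a conductor-like polarizable continuum model of water.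

From where is the climb counted? The path has a minimum of its own at its start, and that is a second zero. The count from there shows a barrier of 10.2 kcal/mol above the minimum at the reactant end of the path, in electronic energy at ωB97M-V/def2-TZVP//B3LYP-D3(BJ)/ma-def2-SVP (with p functions on hydrogen) in a conductor-like polarizable continuum model of water.

Where does the step lead?

The path closes with a reaction energy that comes to -1.3 kcal/mol between the minima at the two ends of the path, in electronic energy at ωB97M-V/def2-TZVP//B3LYP-D3(BJ)/ma-def2-SVP (with p functions on hydrogen) in a conductor-like polarizable continuum model of water. Another level gives a reaction energy that comes to -4.2 kcal/mol between the minima at the two ends of the path, in electronic energy at B3LYP-D3(BJ)/ma-def2-SVP (with p functions on hydrogen) in a conductor-like polarizable continuum model of water. The step ends with a reaction energy that comes to 1.4 kcal/mol between the separate, relaxed molecules of the two sides, in electronic energy at ωB97M-V/def2-TZVP//B3LYP-D3(BJ)/ma-def2-SVP (with p functions on hydrogen) in a conductor-like polarizable continuum model of water. The blind forecast of -9.0 kcal/mol for the reaction energy in electronic energy between the separate, relaxed molecules of the two sides at ωB97M-V/def2-TZVP//B3LYP-D3(BJ)/ma-def2-SVP (with p functions on hydrogen) in a conductor-like polarizable continuum model of water turned out 10.4 kcal/mol too low.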